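In `C(Oc1[c:8]cc(cc1[N+]([O-])=O)Nc1c2c(nc(-c3cccc(OC)c3)n1)nccc2)[CH:6]=[CH2:9]>>c12c([N+](=O)[O-])cc(Nc3c4c(nccc4)nc(-c4cc(ccc4)OC)n3)c[c:8]2[C@@H:6](CO1)[CH2:9]`, the oxygen-bearing ring carbon has C8 as one ring neighbour and the nitro-bearing carbon as the other. The ring carbon opposite the oxygen-bearing carbon carries the amino link to the fused heterocycle, which the drawing leaves unchanged. C8 bears no hydrogen in the reactant and carries the unpaired electron. On the oxygen sits the allyl group: a methylene carbon, then the inner alkene carbon C6, then the terminal alkene carbon C9. C8 and C6 are linked through the oxygen-bearing carbon, the oxygen and the methylene carbon, so joining them closes a ring. C6-C8 forms, and C9-C6 becomes single. C9 lies outside the new ring in the product, as a methylene group with the unpaired electron. The drawing shows a five-membered ring closure by an aryl radical onto an allyl group. How long is the forming bond at the transition state, and how does the alkene bond compare across the three structures? The forming bond appears with C6-C8 measuring 2.34 Å at the saddle point and C6-C8 measuring 1.52 Å in the path's last minimum. For the alkene bond, the optimised structures give C9-C6 measuring 1.32 Å at the path's reactant end, C9-C6 measuring 1.34 Å in the transition state and C9-C6 measuring 1.48 Å at the end of the path. How high does the barrier lie, and what is the reaction energy? For the energies, the zero is the minimum on the reactant side, with gas-phase electronic energy. The source of geometries and energies is a neural network potential named OrbMol v2. The calculation puts the step at a barrier that comes to 1.9 kcal/mol. The ring closure comes with a -35.8 kcal/mol reaction energy from the first minimum to the last. The barrier is that of a single initial conformer. The potential mimics ωB97M-V with def2-TZVPD.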